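The reaction `C[C:6](=O)[NH2:1].N/[CH:7]=[CH:9]\O>>C[C:6](=O)[C@@H:7](N)[C@@H:9](O)[NH2:1]` needs two new bonds, C6-C7 and N1-C9, and the loss of one old bond, C6-N1. This step is classed by the bonds that change in it: a carbon-carbon bond forms, a carbon-nitrogen bond forms, a carbon-nitrogen bond breaks and a carbon-carbon double bond becomes a single bond; the other members are steps that start from two molecules, taken from a public data set and computed anew, that share this pattern. In the steps of one class the same bonds change and the same ones share an atom; the members have at most 10 non-hydrogen atoms. One molecule is acetamide: C6 is its carbonyl carbon, bearing a methyl group and the carbonyl oxygen, and N1 is its amide nitrogen, bearing two hydrogens. The other is a small open-chain alkene of two carbons, C7 and C9, joined by a double bond. C7 bears an amino group and one hydrogen. C9 bears a hydroxyl group and one hydrogen, and the amino and hydroxyl groups are drawn cis across the double bond. Both atoms of the amide bond are taken up by the alkene, carbon on C7 and nitrogen on C9, and C9-C7 drops to a single bond. At the saddle point the reacting atoms C6, N1, C9 and C7 form a ring of four atoms. The product is a single open chain, a methyl ketone with C7 on its carbonyl carbon. C7 now bears the amino group, one hydrogen and C9. C9 now bears the hydroxyl group, the new amino group N1 and one hydrogen, and both C7 and C9 are drawn as stereocentres. Counted from the separated molecules: electronic energies, gas phase, geometries from B3LYP-D3(BJ)/def2-SVP throughout. At M06-2X/def2-TZVP this step's barrier is 41.7 kcal/mol, at ωB97M-V/def2-TZVP 39.3 kcal/mol: a move by -2.4 kcal/mol. The 217 steps of its class computed alike show -0.9 kcal/mol in the median for that change, eight of ten between -2.0 kcal/mol and +0.2 kcal/mol: this step lies under the lower end of that span. The class moves by -0.9 kcal/mol in the median, by less than its allowance; on a single step the median may help or not; for a next step of this class computed alike, add the class's median to its barrier at M06-2X/def2-TZVP and allow 1.1 kcal/mol either way for the barrier at ωB97M-V/def2-TZVP: the sum lay that near in eight of ten or more of the steps counted. This step itself: 41.7 kcal/mol at M06-2X/def2-TZVP against 39.3 kcal/mol at ωB97M-V/def2-TZVP, 2.4 kcal/mol apart; with the median added 40.8 kcal/mol, 1.5 kcal/mol apart: outside the allowance. This step is one of the 217 steps counted.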